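`C[C:2](=[CH2:9])[C:3](F)=[CH2:1].CCOC[CH:5]=[O:7]`

Fluorine sits on C3 of `C[C:2](=[CH2:9])[C:3](F)=[CH2:1]`, and a methyl group sits on the neighbouring C2. Each of these two carbons carries a methylene end through a double bond: C1 on C3, C9 on C2. In `CCOC[CH:5]=[O:7]` the carbonyl carbon C5 bears a hydrogen and an ethoxymethyl group, and it is double-bonded to O7.

What has to change to reach the drawn product? The whole step reads `C[C:2](=[CH2:9])[C:3](F)=[CH2:1].CCOC[CH:5]=[O:7]>>CCOC[C@@H:5]1[CH2:1][C:3](F)=[C:2](C)[CH2:9][O:7]1`. The two methylene ends find new partners: C1-C5 forms, and C9-O7 forms. C3-C2 rises to a double bond, while C1-C3, C2-C9 and C5-O7 each drop to a single bond. The product holds a six-membered ring of O7, C5, C1, C3, C2 and C9, with the fluorine on C3 and the methyl group on C2.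

As drawn, from left to right, this step is a hetero-Diels-Alder reaction of a diene with a heterodienophile.

What structures do the energies rest on? At the saddle point the reacting atoms form a ring of six atoms, and the shape is exo. That saddle point and the minima on both sides were optimised at B3LYP-D3(BJ)/def2-SVP in gas phase. Each further level named below is a single point on those geometries.

How high is the saddle point, and what separates the two sides? Unless something else is named, barriers are counted from the separated molecules and given in electronic energy, in the gas phase, at B3LYP-D3(BJ)/def2-SVP. The optimised structures give a barrier of 19.1 kcal/mol above the separated molecules, in electronic energy at B3LYP-D3(BJ)/def2-SVP in the gas phase. The two sides are linked by a -29.4 kcal/mol reaction energy between the separate, relaxed molecules of the two sides, in electronic energy at B3LYP-D3(BJ)/def2-SVP in the gas phase.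

What number does M06-2X/def2-TZVP put on the same saddle point? On those geometries the calculation comes to a barrier of 26.0 kcal/mol above the separated molecules, in electronic energy at M06-2X/def2-TZVP//B3LYP-D3(BJ)/def2-SVP in the gas phase. The reaction itself comes out as a -29.1 kcal/mol reaction energy between the separate, relaxed molecules of the two sides, in electronic energy at M06-2X/def2-TZVP//B3LYP-D3(BJ)/def2-SVP in the gas phase. Going from B3LYP-D3(BJ)/def2-SVP to M06-2X/def2-TZVP//B3LYP-D3(BJ)/def2-SVP, in electronic energy in the gas phase, raises the barrier, counted from the separated molecules, by 6.9 kcal/mol.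

What remains is ωB97X-D/6-311+G(d,p): what does it assign to this saddle point? The calculation arrives at a barrier of 24.8 kcal/mol above the separated molecules, in electronic energy at ωB97X-D/6-311+G(d,p)//B3LYP-D3(BJ)/def2-SVP in the gas phase. For the reaction itself there is a -28.4 kcal/mol reaction energy between the separate, relaxed molecules of the two sides, in electronic energy at ωB97X-D/6-311+G(d,p)//B3LYP-D3(BJ)/def2-SVP in the gas phase. Going from B3LYP-D3(BJ)/def2-SVP to ωB97X-D/6-311+G(d,p)//B3LYP-D3(BJ)/def2-SVP, in electronic energy in the gas phase, raises the barrier, counted from the separated molecules, by 5.7 kcal/mol.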